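Two bonds have to be made in `C[C:9]#[N+:7][N-:8]c1ccc([N+](=O)[O-])cc1.N#CC[N:2]=[CH2:1]>>C[C:9]1=[N:7][N:8](c2ccc([N+](=O)[O-])cc2)[CH2:1][N:2]1CC#N`: C9-N2 and N8-C1. The drawing shows none broken outright. As drawn, from left to right, this step is a 1,3-dipolar cycloaddition of a nitrile imine to an imine. In `C[C:9]#[N+:7][N-:8]c1ccc([N+](=O)[O-])cc1` the carbon C9 carries a methyl group and is tied to N7 by a triple bond. N7 bears the formal positive charge and is bonded to N8, which bears the formal negative charge and a nitrophenyl ring. In `[CH2:1]=[N:2]CC#N` the methylene carbon C1 is double-bonded to N2, and N2 carries the cyanomethyl group. The three-atom chain C9, N7, N8 offers its two ends to the two ends of N2-C1: C9 bonds to N2, and N8 bonds to C1. N2-C1 drops to a single bond. C9-N7, triple in the reactant, is drawn double in `C[C:9]1=[N:7][N:8](c2ccc([N+](=O)[O-])cc2)[CH2:1][N:2]1CC#N`. The product holds a five-membered ring. Its ring runs C9, N7, N8, C1, N2 and back to C9. The nitro group and the cyano group stand outside that ring. The formal charges on N7 and N8 are gone from the drawing of the ring.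

Following the reaction means following two distances, C9-N2 and N8-C1, and the bond orders that go with them. Bond orders are Wiberg bond orders in the IAO basis. The level is B3LYP-D3(BJ)/def2-SVP in the gas phase, the energies are given in electronic energy and a barrier is counted from the complex of the two partners, unless something else is named. How far apart do C9 and N2, and N8 and C1, stand at the opening of the stretch in which the bonds change, and what is the energy there? The point at 1% of the stretch of the path in which the bonds change has an electronic energy at B3LYP-D3(BJ)/def2-SVP in the gas phase of 8.5 kcal/mol above the complex of the two partners, with 2.68 Å for C9-N2 (bond order 0.04), 2.62 Å for N8-C1 (0.07). Where does the transition state lie? In the calculation, 27% of the stretch of the path in which the bonds change lies before the transition state. How high is it? The climb comes out as a barrier of 11.6 kcal/mol above the complex of the two partners, in electronic energy at B3LYP-D3(BJ)/def2-SVP in the gas phase. Beside it stands a barrier of 13.8 kcal/mol above the complex of the two partners, in electronic energy at ωB97M-V/def2-TZVP//B3LYP-D3(BJ)/def2-SVP in the gas phase. How far have the two new bonds come at the transition state? Early or late is judged here by the bond orders: on average the two forming bonds have come 21% of their way at the transition state (early under 40%, late over 60%), which makes it early; the place on the way, in per cent of the stretch, is a second measure. The path runs in one stage. What lengths and bond orders do C9-N2 and N8-C1 reach beyond the transition state? The point at 75% of the stretch of the path in which the bonds change has an electronic energy at B3LYP-D3(BJ)/def2-SVP in the gas phase of 20.0 kcal/mol below the complex of the two partners, with 1.46 Å for C9-N2 (bond order 0.97), 1.82 Å for N8-C1 (0.73). At 75% of that stretch the path is not yet at its end: the energy there lies 29.5 kcal/mol above the minimum at the product end of the path. The step has a reaction energy that comes to -49.5 kcal/mol between the minima at the two ends of the path, in electronic energy at B3LYP-D3(BJ)/def2-SVP in the gas phase.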